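We write the step on the board: `C[C:9](=O)[O:2]/[CH:5]=[C:7](/C(F)(F)F)[C:3](C)=[O:8]>>C[C:9](=O)[O:8]/[C:3](C)=[C:7](/C(F)(F)F)[CH:5]=[O:2]`

Let us read the left side group by group. O2 is bonded to C9, the carbonyl carbon of an acetyl group, and to C5, a carbon that carries one hydrogen. C5 is double-bonded to C7. C7 bears the trifluoromethyl group and is bonded to C3. C3 carries a methyl group and is double-bonded to O8. So two oxygens stand at the ends of a chain of three carbons, C5, C7 and C3, and C9 is attached to O2.

The step drawn here, read from left to right, is a 1,5-shift of an acyl group between the two oxygens of an enol ester of a 1,3-dicarbonyl compound.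

The new bond O8-C9 forms and O2-C9 breaks. In the drawing, C5-O2 rises to a double bond and C3-C7 rises to a double bond, while C7-C5 drops to a single bond and O8-C3 drops to a single bond. The right side therefore ends in an aldehyde group at C5, and the acetyl group now stands on O8.

The saddle point and the minima on both sides are optimised at B3LYP-D3(BJ)/def2-SVP in the gas phase, and every other level is a single point on those geometries. How high is the barrier? How much does its number change from level to level? And what happens to the reaction energy?

We fix our convention: energies are given in electronic energy at B3LYP-D3(BJ)/def2-SVP in the gas phase, unless something else is named, and a barrier is counted from the reactant at its lowest located minimum.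

Let us take the shifts one line at a time, beginning with a change of basis set. From B3LYP-D3(BJ)/def2-SVP to B3LYP/6-31G(d)//B3LYP-D3(BJ)/def2-SVP the barrier, counted from the reactant at its lowest located minimum, rises by 1.9 kcal/mol (this shift includes the effect of dropping the dispersion correction); both barriers are in electronic energy in the gas phase. The second line on the board keeps that basis set: from B3LYP-D3(BJ)/def2-SVP to B3LYP-D3(BJ)/6-31G(d)//B3LYP-D3(BJ)/def2-SVP the barrier, counted from the reactant at its lowest located minimum, moves by 0.1 kcal/mol, which counts as about the same; both barriers are in electronic energy in the gas phase. For the third line we return to the original basis set: from B3LYP-D3(BJ)/def2-SVP to PBE0-D3(BJ)/def2-SVP//B3LYP-D3(BJ)/def2-SVP the barrier, counted from the reactant at its lowest located minimum, moves by 0.8 kcal/mol, which counts as about the same; both barriers are in electronic energy in the gas phase. The fourth line brings a new name and a new basis set: from B3LYP-D3(BJ)/def2-SVP to ωB97M-V/def2-TZVP//B3LYP-D3(BJ)/def2-SVP the barrier, counted from the reactant at its lowest located minimum, rises by 2.7 kcal/mol; both barriers are in electronic energy in the gas phase.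

Now for the heights themselves, in that same order. Level after level on the same structures (the saddle point and the minima on both sides, from B3LYP-D3(BJ)/def2-SVP), the barrier in electronic energy above the reactant at its lowest located minimum in the gas phase reads 12.4 kcal/mol at B3LYP-D3(BJ)/def2-SVP, 14.3 kcal/mol at B3LYP/6-31G(d), 12.5 kcal/mol at B3LYP-D3(BJ)/6-31G(d), 13.2 kcal/mol at PBE0-D3(BJ)/def2-SVP and 15.1 kcal/mol at ωB97M-V/def2-TZVP.

We turn to the two ends of the path, the reactant and the product. The calculation gives a reaction energy of 2.8 kcal/mol between the reactant and the product, each at its lowest located minimum, in electronic energy at B3LYP-D3(BJ)/def2-SVP in the gas phase. Beneath it we write a reaction energy of 5.0 kcal/mol between the reactant and the product, each at its lowest located minimum, in electronic energy at B3LYP/6-31G(d)//B3LYP-D3(BJ)/def2-SVP in the gas phase. Then comes a reaction energy of 3.2 kcal/mol between the reactant and the product, each at its lowest located minimum, in electronic energy at B3LYP-D3(BJ)/6-31G(d)//B3LYP-D3(BJ)/def2-SVP in the gas phase. The next line holds a reaction energy of 3.2 kcal/mol between the reactant and the product, each at its lowest located minimum, in electronic energy at PBE0-D3(BJ)/def2-SVP//B3LYP-D3(BJ)/def2-SVP in the gas phase. The board closes with a reaction energy of 3.5 kcal/mol between the reactant and the product, each at its lowest located minimum, in electronic energy at ωB97M-V/def2-TZVP//B3LYP-D3(BJ)/def2-SVP in the gas phase.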